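In `C[C:4]#[C:7]C.CC[S:6][OH:8]>>CC[S@@:6](/[C:7](C)=[CH:4]/C)=[O:8]`, the alkyne `C[C:4]#[C:7]C` carries one methyl group on each of its triple-bonded carbons, C4 and C7. The other reactant, `CC[S:6][OH:8]`, is a sulfenic acid: its sulfur S6 carries an ethyl group and the oxygen O8, and O8 carries the hydrogen H8. As drawn, from left to right, this step is a syn addition of a sulfenic acid to an alkyne over five centres, giving the vinyl sulfoxide. The O8-H8 bond breaks and the C4-H8 bond forms at one alkyne carbon, while the C7-S6 bond forms at the other. The C4-C7 triple bond drops to a double bond. The product `C/[CH:4]=[C:7](\C)[S@@:6](=[O:8])CC` is an alkene in which C4 bears the former H8 and a methyl group and C7 bears S6 and a methyl group; S6, a stereocentre as drawn, now carries a double bond to O8. Counted from the separated molecules: electronic energies, gas phase, geometries from B3LYP-D3(BJ)/def2-SVP throughout. This step's barrier reads 18.1 kcal/mol at M06-2X/def2-TZVP and 17.1 kcal/mol at ωB97M-V/def2-TZVP, a move by -1.0 kcal/mol. The moves of 338 steps computed alike in its class have the median -0.6 kcal/mol; eight of ten of those steps lie between -1.1 kcal/mol and -0.3 kcal/mol: this step lies inside that span. Take what M06-2X/def2-TZVP gives for the barrier of a next step computed alike, add the class's median, and the result estimates the ωB97M-V/def2-TZVP barrier within an allowance of 0.5 kcal/mol: it held in eight of ten or more of these steps. The bare distance between this step's two barriers is 1.0 kcal/mol; the sum with the median is 17.5 kcal/mol, 0.4 kcal/mol the distance left: within the allowance. This step is one of the 338 steps counted.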